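On seeing `O=C(Nc1nsc2ccccc12)C[N:3](C(C)C)CCC[CH2:2][Br:1]>>c1c2c(ccc1)snc2NC(C[N+:3]1(C(C)C)CCC[CH2:2]1)=O.[Br-:1]`, the forecaster thought of a neutral molecule turning into a tight ion pair. It reasoned that this change should be costly in the gas phase, with nothing around the ions to stabilise the charges. The step is a displacement of bromide by an amine of the same chain, which closes a ring. The four-carbon chain on N3 carries Br1 on its terminal carbon, C2. N3 also bears an isopropyl group and a methylene group joined to the amide carbonyl. The bond N3-C2 forms and C2-Br1 breaks. The cationic product holds a five-membered ring, and bromide is the second product.

The forecaster expected several features to help. It thought the tertiary nitrogen should be electron rich and polarisable. The isopropyl group should help to carry positive charge. Closing a five-membered ring should cost little, and bromide should leave readily. The amide hydrogen might also reach toward the departing bromide. Other features should hurt. The forecaster judged that the carbonyl-bearing methylene group should weaken N3 as a nucleophile. The reactant might also enjoy a weak contact between the amide hydrogen and the amine lone pair, and the forecaster assumed that attack would weaken it. The forecaster concluded that these effects should balance out at one value for the free energy barrier. It expected substantial charge separation at the transition state, with C2-Br1 strongly stretched. The forecaster reasoned that N3-C2 should be fairly short, since only a short bond would compensate for the departing halide. It expected that bond to remain noticeably longer than in the product.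

The neural network potential OrbMol v2 supplied the geometries and energies. Barriers count from the reactant-side minimum, as gas-phase free energy (low modes after Grimme, 298 K, 1 atm). For this step the calculation yields a barrier of 32.9 kcal/mol. The blind forecast of 22.0 kcal/mol for the barrier lies 10.9 kcal/mol under the calculated value. The step comes with a -0.3 kcal/mol reaction energy, from start to end of the path, with the products together as an ion pair. The barrier belongs to one initial conformer.

The forming bond comes next. The optimised saddle point has an N3-C2 separation of 2.06 Å at the saddle. The guess of 2.07 Å for N3-C2 is 0.01 Å longer than the calculated value. The product has N3-C2 of length 1.52 Å in the path's last minimum. The Wiberg bond orders come from GFN2-xTB. The two changing bonds appear as N3-C2 with a bond order of 0.32 in the transition state and C2-Br1 with a bond order of 0.56.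

Now the breaking bond. The reactant has C2-Br1 of length 1.95 Å at the start of the path, and the saddle point has C2-Br1 measuring 2.49 Å at the saddle. The guess of 2.60 Å for C2-Br1 is 0.11 Å longer than the calculated value. The potential was fitted to ωB97M-V/def2-TZVPD.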